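Let us take stock of what hangs where. On the left of the board we have a five-membered ring whose nitrogen also carries a propyl group, and beside it a three-carbon chain with a bromine at one end and a triple bond at the other. The nitrogen has three carbon neighbours and no hydrogen. The methylene group of the chain stands between the bromine and the alkyne. We write the whole step out as `CCC[N:9]1CCCC1.C#C[CH2:1][Br:7]>>C#C[CH2:1][N+:9]1(CCC)CCCC1.[Br-:7]`. The labels: the nitrogen is N9, the methylene carbon is C1, the bromine is Br7. On the right N9 has four carbon neighbours and a positive charge, and Br7 stands alone as bromide. So N9-C1 forms and C1-Br7 breaks. The step drawn here, read from left to right, is a Menshutkin reaction (an amine with an alkyl halide).

What would one expect from the drawings alone? The forecaster reasoned that the substitution should run through one transition state, with no intermediate on the way. It thought that both bonds would change in a single passage. The forecaster argued that a primary C1 should be open to attack and that the neighbouring triple bond should help the transition state. It expected bromide to be a good leaving group, and it reasoned that the ring would leave the lone pair of the nitrogen accessible. A polar medium should favour the partly charged transition state over the neutral complex, and the forecaster concluded that these features should ease the barrier. It judged that the transition state would be central. It expected C1-Br7 to change before N9-C1.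

Now we turn to the calculation. Unless something else is named, barriers are counted from the complex of the two partners and given in electronic energy, in a conductor-like polarizable continuum model of acetonitrile, at B3LYP-D3(BJ)/ma-def2-SVP (with p functions on hydrogen); the geometries were optimised in that medium too. By bond order is meant the Wiberg bond order in the IAO basis, by charge the IAO charge.

We walk the path with our eyes on N9, C1 and Br7: once 35% of the stretch of the path in which the bonds change lies behind, the electronic energy at B3LYP-D3(BJ)/ma-def2-SVP (with p functions on hydrogen) in a conductor-like polarizable continuum model of acetonitrile has come to 5.7 kcal/mol above the complex of the two partners; N9-C1 measures 2.38 Å (bond order 0.24), C1-Br7 measures 2.43 Å (0.51). How high is the pass? We note a 12.9 kcal/mol barrier in electronic energy above the complex of the two partners at ωB97M-V/def2-TZVP//B3LYP-D3(BJ)/ma-def2-SVP (with p functions on hydrogen) in a conductor-like polarizable continuum model of acetonitrile. Beside it we set a 5.7 kcal/mol barrier in electronic energy above the complex of the two partners at B3LYP-D3(BJ)/ma-def2-SVP (with p functions on hydrogen) in a conductor-like polarizable continuum model of acetonitrile. As for the height, the blind forecast of 20.0 kcal/mol for the barrier in electronic energy above the complex of the two partners at B3LYP-D3(BJ)/ma-def2-SVP (with p functions on hydrogen) in a conductor-like polarizable continuum model of acetonitrile came out 14.3 kcal/mol too high.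

Where does the transition state lie? 35% of the stretch of the path in which the bonds change lies before the transition state. The blind forecast that the transition state would be central does not hold: early or late is judged here by the bond orders: on average the two forming and breaking bonds have come 35% of their way at the transition state (early under 40%, late over 60%), which makes it early; the place on the way, in per cent of the stretch, is a second measure.

Do the bonds change together or one after the other? The blind forecast that C1-Br7 would change before N9-C1 along the path has the numbers leaning in its favour: the bond orders put C1-Br7 ahead, though the lead is not wide enough on every measure for a firm call. Turning to the shape of the path, the forecast that the path would run in one stage holds: along the path the bonds change in one stage.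

Then we return to N9-C1 and C1-Br7: once 72% of the stretch of the path in which the bonds change lies behind, the electronic energy at B3LYP-D3(BJ)/ma-def2-SVP (with p functions on hydrogen) in a conductor-like polarizable continuum model of acetonitrile has come to 3.6 kcal/mol below the complex of the two partners; N9-C1 measures 1.97 Å (bond order 0.62), C1-Br7 measures 2.78 Å (0.14). The point at 72% of that stretch is not the path's end: its energy stands 24.8 kcal/mol above the minimum at the product end of the path. The calculation gives a reaction energy that comes to -28.4 kcal/mol in electronic energy between the minima at the two ends of the path at B3LYP-D3(BJ)/ma-def2-SVP (with p functions on hydrogen) in a conductor-like polarizable continuum model of acetonitrile.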